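For the reaction `C[C:8](=[C:3](N)N)/[C:6](C)=[C:7](/C)N>>C[C:8]1=[C:6](C)[C:7](C)(N)[C:3]1(N)N`, what are the barrier and the reaction energy at each available level of theory, and how far do the numbers differ from level to level?

The answer starts with the bonds. C3-C7 forms as the new bond, and C3, C8, C6 and C7 then make up a ring of four carbon atoms. Nothing has to be broken outright. C3-C8 drops to a single bond, C6-C7 drops to a single bond, and C8-C6 rises to a double bond. C3 bears two amino groups, C7 an amino group and a methyl group, and C6 and C8 one methyl group each. At the saddle point the reacting atoms form a ring of four atoms.

The saddle point and the minima on both sides were optimised at B3LYP-D3(BJ)/def2-SVP in the gas phase. Every other level is a single point on those geometries. How high does the saddle point stand above the reactant end of the path, and what separates the two ends? Energies are given in electronic energy at B3LYP-D3(BJ)/def2-SVP in the gas phase, unless something else is named, and a barrier is counted from the minimum at the reactant end of the path.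

The calculation gives a 46.2 kcal/mol barrier in electronic energy above the minimum at the reactant end of the path at B3LYP-D3(BJ)/def2-SVP in the gas phase. For the two ends, the step has a reaction energy in electronic energy between the minima at the two ends of the path at B3LYP-D3(BJ)/def2-SVP in the gas phase that comes to 18.2 kcal/mol.

The next level keeps the basis set of the optimisation. What does this single point give? It yields a 46.5 kcal/mol barrier in electronic energy above the minimum at the reactant end of the path at B3LYP/def2-SVP//B3LYP-D3(BJ)/def2-SVP in the gas phase. The step's balance between its ends is a reaction energy in electronic energy between the minima at the two ends of the path at B3LYP/def2-SVP//B3LYP-D3(BJ)/def2-SVP in the gas phase that comes to 18.2 kcal/mol. Set against B3LYP-D3(BJ)/def2-SVP, B3LYP/def2-SVP//B3LYP-D3(BJ)/def2-SVP moves the barrier, counted from the minimum at the reactant end of the path, by 0.4 kcal/mol, which counts as about the same, both in electronic energy in the gas phase.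

Two levels remain, and they share a basis set that differs from the one used in the optimisation. Taking them one after the other, what stands at each?

The first of these single points comes out with a 51.3 kcal/mol barrier in electronic energy above the minimum at the reactant end of the path at M06-2X/def2-TZVP//B3LYP-D3(BJ)/def2-SVP in the gas phase. For the ends of the path, the computed value is a reaction energy in electronic energy between the minima at the two ends of the path at M06-2X/def2-TZVP//B3LYP-D3(BJ)/def2-SVP in the gas phase that comes to 16.7 kcal/mol. Set against B3LYP-D3(BJ)/def2-SVP, M06-2X/def2-TZVP//B3LYP-D3(BJ)/def2-SVP raises the barrier, counted from the minimum at the reactant end of the path, by 5.1 kcal/mol, both in electronic energy in the gas phase.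

The remaining single point comes out with a 49.3 kcal/mol barrier in electronic energy above the minimum at the reactant end of the path at ωB97M-V/def2-TZVP//B3LYP-D3(BJ)/def2-SVP in the gas phase. Its value for the ends of the path is a reaction energy in electronic energy between the minima at the two ends of the path at ωB97M-V/def2-TZVP//B3LYP-D3(BJ)/def2-SVP in the gas phase that comes to 13.5 kcal/mol. Set against B3LYP-D3(BJ)/def2-SVP, ωB97M-V/def2-TZVP//B3LYP-D3(BJ)/def2-SVP raises the barrier, counted from the minimum at the reactant end of the path, by 3.2 kcal/mol, both in electronic energy in the gas phase.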